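`C=[C:5](N)[C:9](C)(C)[C-:8]=[NH2+:4]`

Two methyl groups sit on C9, an amino group and a methylene end sit on C5, and C8 is bonded to N4 and C9 alone, in the reaction `C=[C:5](N)[C:9](C)(C)[C-:8]=[NH2+:4]>>C=[C:5](N)[C:8]([NH2:4])=[C:9](C)C`. A carbon-carbon bond forms, a carbon-carbon bond breaks, a carbon-carbon single bond becomes a double bond and a carbon-nitrogen double bond becomes a single bond: this step and the other members of its class, steps that start from one molecule, taken from a public data set and computed anew, share this pattern of bonds. For the class it counts which bonds change and which of them share an atom, nothing else in the molecule; no member has more than 9 non-hydrogen atoms. The reactant is a single open-chain molecule, neutral overall, and C9 is a quaternary carbon, holding the two methyl groups, C5 and C8. C8 carries a formal negative charge and no hydrogen. It is double-bonded to N4, which carries a formal positive charge and two hydrogens. C5 is double-bonded to the methylene end, and its amino group holds a second nitrogen, apart from N4. C5-C9 breaks and C8-C5 forms, and C8-N4 drops to a single bond and C8-C9 rises to a double bond. At the saddle point, C5, C8 and C9 form a three-membered ring, and N4 lies outside it. The product is a neutral diene with a new C8-C5 bond and a new C8-C9 double bond: C8 now bears C5, C9 and the amino group of N4, and both formal charges are gone. The two barriers are taken from the minimum at the reactant end of the path; one level serves throughout, B3LYP-D3(BJ)/def2-SVP in the gas phase, for geometries and harmonic frequencies too; in this class one molecule passes through the saddle point. At absolute zero the vibrations still hold energy, the zero-point energy; its change up to the saddle point corrects the electronic barrier. For this step the calculation gives 34.1 kcal/mol in electronic energy and 31.9 kcal/mol with zero-point energy: its correction is -2.2 kcal/mol. Four in five of 114 counted steps of the class show a correction from -2.2 kcal/mol to -1.3 kcal/mol, median -1.7 kcal/mol; this step's correction lies at the lower end of that range. With only the electronic barrier of a further step in hand: take off 1.7 kcal/mol, keep 0.5 kcal/mol as margin; at least four of five counted steps lay inside. What the median correction gives here, 32.4 kcal/mol, misses the computed 31.9 kcal/mol by 0.5 kcal/mol: inside the margin.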